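`C[C@@]1(C(F)(F)F)C[C@@H:2]2[CH:1]=[CH:6][C@H:3]1[C:7](=O)[O:4]2`

Note to self: read the drawing before touching any energy. C2 carries the lactone oxygen O4 and has a methylene carbon beside it. C3 carries the carbonyl carbon C7 and sits right next to the quaternary carbon, which bears a methyl group and a trifluoromethyl group. Between C2 and C3 lies the double bond C6-C1. The carbon ring has six members, and the lactone bridge spans it.

The step as drawn: `C[C@@]1(C(F)(F)F)C[C@@H:2]2[CH:1]=[CH:6][C@H:3]1[C:7](=O)[O:4]2>>O=[C:7]=[O:4].C[C@@]1(C(F)(F)F)C[CH:2]=[CH:1][CH:6]=[CH:3]1`.

As drawn, from left to right, this step is a retro-Diels-Alder loss of carbon dioxide from the bicyclic adduct of a 2-pyrone and an alkene.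

Two bonds break, C3-C7 and C2-O4. C1-C2 and C3-C6 each rise to a double bond, C6-C1 drops to a single bond, and O4-C7 rises to a double bond in the carbon dioxide. The six ring carbons all stay in the product, a cyclohexadiene. The quaternary carbon and the methylene carbon remain outside its new diene.

The forecaster reasoned that the trifluoromethyl group should slightly weaken the neighbouring C3-C7 bond. It thought that this would lower the barrier a little. The forecaster judged that two sigma bonds would be traded for a very strong second carbonyl bond in carbon dioxide plus a conjugated diene. It expected the rigid cage to give back energy as well, and it concluded that the reaction should be downhill.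

How high is the climb?

The setting, unless another is named: electronic energy, ωB97M-V/def2-TZVP//B3LYP-D3(BJ)/def2-SVP, the gas phase, with a barrier measured from the reactant at its lowest located minimum.

The calculation arrives at a barrier that comes to 37.4 kcal/mol above the reactant at its lowest located minimum, in electronic energy at ωB97M-V/def2-TZVP//B3LYP-D3(BJ)/def2-SVP in the gas phase.

The blind forecast of 31.0 kcal/mol for the barrier in electronic energy above the reactant at its lowest located minimum at ωB97M-V/def2-TZVP//B3LYP-D3(BJ)/def2-SVP in the gas phase lies 6.4 kcal/mol under the calculated value.

Next: same structures, other levels.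

With the saddle point and the minima on both sides kept as optimised at B3LYP-D3(BJ)/def2-SVP, the barrier in electronic energy above the reactant at its lowest located minimum in the gas phase comes to 30.9 kcal/mol at B3LYP-D3(BJ)/def2-SVP, 30.7 kcal/mol at B3LYP/6-31G(d), 28.3 kcal/mol at B3LYP-D3(BJ)/def2-TZVP, 39.9 kcal/mol at M06-2X/6-31G(d) and 37.4 kcal/mol at ωB97M-V/def2-TZVP.

Three of these can also be read as shifts from the level of the geometry itself. On the first of them, going from B3LYP-D3(BJ)/def2-SVP to B3LYP/6-31G(d)//B3LYP-D3(BJ)/def2-SVP, in electronic energy in the gas phase, moves the barrier, counted from the reactant at its lowest located minimum, by 0.2 kcal/mol: the two values count as about the same. The second is plain: going from B3LYP-D3(BJ)/def2-SVP to B3LYP-D3(BJ)/def2-TZVP//B3LYP-D3(BJ)/def2-SVP, in electronic energy in the gas phase, lowers the barrier, counted from the reactant at its lowest located minimum, by 2.6 kcal/mol. And for the third, going from B3LYP-D3(BJ)/def2-SVP to M06-2X/6-31G(d)//B3LYP-D3(BJ)/def2-SVP, in electronic energy in the gas phase, raises the barrier, counted from the reactant at its lowest located minimum, by 9.0 kcal/mol.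

Last come the continuum media, two models for each of two solvents. The barrier, counted from the reactant at its lowest located minimum, falls by 2.3 kcal/mol on the way from the gas phase into a conductor-like polarizable continuum model of acetonitrile, at B3LYP-D3(BJ)/def2-SVP, in electronic energy. With the second model of that solvent, the barrier, counted from the reactant at its lowest located minimum, falls by 1.9 kcal/mol on the way from the gas phase into the SMD (solvation model based on density) continuum model of acetonitrile, at B3LYP-D3(BJ)/def2-SVP, in electronic energy. Changing the solvent, the barrier, counted from the reactant at its lowest located minimum, falls by 1.2 kcal/mol on the way from the gas phase into a conductor-like polarizable continuum model of toluene, at B3LYP-D3(BJ)/def2-SVP, in electronic energy. In the last of the four, the barrier, counted from the reactant at its lowest located minimum, moves by 0.9 kcal/mol on the way from the gas phase into the SMD (solvation model based on density) continuum model of toluene, at B3LYP-D3(BJ)/def2-SVP, in electronic energy: the two values count as about the same.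

Where does the step lead? The geometry's own level gives a reaction energy of -8.0 kcal/mol between the minima at the two ends of the path, in electronic energy at B3LYP-D3(BJ)/def2-SVP in the gas phase. The reference setting gives a reaction energy of -4.8 kcal/mol between the minima at the two ends of the path, in electronic energy at ωB97M-V/def2-TZVP//B3LYP-D3(BJ)/def2-SVP in the gas phase. Full separation gives a reaction energy of -3.6 kcal/mol between the separate, relaxed molecules of the two sides, in electronic energy at ωB97M-V/def2-TZVP//B3LYP-D3(BJ)/def2-SVP in the gas phase. The blind forecast of -12.0 kcal/mol for the reaction energy in electronic energy between the separate, relaxed molecules of the two sides at ωB97M-V/def2-TZVP//B3LYP-D3(BJ)/def2-SVP in the gas phase lies 8.4 kcal/mol under the calculated value.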